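The bonds to make in `Fc1cccc([N:6]=[N+:1]=[N-:8])c1.CO/[CH:9]=[CH:3]/C>>CO[C@H:9]1[N:6](c2cccc(F)c2)[N:1]=[N:8][C@@H:3]1C` are N6-C9 and N8-C3. The step drawn here, read from left to right, is a 1,3-dipolar cycloaddition of an azide to an alkene. Partner A is `[N-:8]=[N+:1]=[N:6]c1cccc(F)c1`, which bears N1, N6 and N8, and partner B is `C/[CH:3]=[CH:9]/OC`, which bears C3 and C9. Reading the drawing, N6 is the azide nitrogen that carries the fluorinated benzene ring, and it stays on that ring in the product. N8 is the nitrogen at the other end of the azide chain, and N1 sits in the middle. On the other side, C9 carries the methoxy group and C3 carries the methyl group. The product is a five-membered ring holding N6, N1, N8, C3 and C9. In the drawing, C9-C3 drops to a single bond, and so does N6-N1.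

A synthetic chemist has three things to ask here. Do the two new bonds grow at an even pace, or does one run ahead of the other? Which partner hands electrons to which? How high is the climb, and where does the step end?

Start with the transition state, where the reacting atoms form a ring of five atoms and the calculation has N6-C9 at 2.30 Å and N8-C3 at 2.06 Å at the transition state. A word on the yardstick for bonding: the bond orders are of Wiberg's kind, in the IAO basis and the charges are IAO charges, at B3LYP-D3(BJ)/def2-SVP. Between the partners the optimised structure has an N6-C9 bond order of 0.23 at the transition state and an N8-C3 bond order of 0.41. N6-C9 has made 24% of its change in bond order, while N8-C3 has made 42% of its change in bond order. This is an early transition state. As for the pace, along the path the bonds change in one stage, and along the path N6-C9 lags behind N8-C3.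

Turning to the electrons, partner B has given up 0.22 e of charge at the transition state.

Now the price of the step. For the energies, unless something else is named, an energy here is an electronic energy at ωB97X-D/def2-TZVP on geometries from B3LYP-D3(BJ)/def2-SVP in the gas phase and a barrier is counted from the separated molecules. The climb comes out as a barrier of 20.7 kcal/mol above the separated molecules, in electronic energy at ωB97X-D/def2-TZVP//B3LYP-D3(BJ)/def2-SVP in the gas phase. What does it cost to bend each partner into its shape at the transition state? The electronic distortion energy of partner B at B3LYP-D3(BJ)/def2-SVP in the gas phase, 8.3 kcal/mol, is smaller than that of partner A, 24.8 kcal/mol. And how does the attraction between the bent partners pay for that? The 24.8 kcal/mol of electronic energy to distort partner A, the 8.3 kcal/mol of electronic energy to distort partner B and the electronic interaction energy of -21.0 kcal/mol between them add up to the barrier of 12.1 kcal/mol in electronic energy above the separated molecules at B3LYP-D3(BJ)/def2-SVP in the gas phase. Where does the step end? It closes with a reaction energy that comes to -30.8 kcal/mol between the separate, relaxed molecules of the two sides, in electronic energy at ωB97X-D/def2-TZVP//B3LYP-D3(BJ)/def2-SVP in the gas phase.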